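`C[C@@:4]1(c2ccccn2)[CH:5]=[CH:3][O:9]1`

The bonds to sort out are O9-C4, O9-C3, C5-C4 and C3-C5, all four in this one reaction: `C[C@@:4]1(c2ccccn2)[CH:5]=[CH:3][O:9]1>>C/[C:4](c1ccccn1)=[CH:5]/[CH:3]=[O:9]`. As drawn, from left to right, this step is a four-electron ring opening of a 2H-oxete.

The starting molecule has two rings. One is a pyridine ring of six atoms, with one nitrogen, and none of its bonds stands among the four named above. The other ring has four atoms: C4, C5, C3 and O9. Going round it, C4 is joined to C5 by a single bond, C5 to C3 by a double bond, C3 to O9 by a single bond, and O9 back to C4 by a single bond. C4 is a saturated carbon with four different neighbours: O9, C5, the carbon of a methyl group, and the pyridine carbon next to the ring nitrogen. That makes C4 a stereocentre, and it is drawn with one defined configuration. C5 and C3 each bear one hydrogen. O9 bears no hydrogen, and no atom in the drawing carries a formal charge.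

One molecule goes in and one comes out, with the same atoms. O9-C4 breaks, and the four-membered ring opens at that point. This is the one bond lost, and no bond appears between atoms that were apart in the reactant. The other three bonds change in order. O9-C3 rises to a double bond. C5-C4 rises to a double bond. C3-C5 drops to a single bond.

What is new in the product is an open chain with an aldehyde at C3 and a carbon-carbon double bond between C5 and C4. C4 now bears the methyl group and the pyridine ring on that double bond, and it is no longer a stereocentre.

In this class one molecule passes through the saddle point; level, geometries and harmonic frequencies: B3LYP-D3(BJ)/def2-SVP; an ideal gas, 298.15 K, 1 atm; barriers count from the reactant at its lowest located minimum. Added here are the changes in zero-point energy and thermal enthalpy and the entropy term, which is minus the temperature times the change in entropy. 21.9 kcal/mol in electronic energy, 19.5 kcal/mol in free energy: a correction of -2.4 kcal/mol. One molecule keeps its translation and nearly all its rotation: the entropy term alone comes to -0.6 kcal/mol. Four in five of 212 counted reactions of the class show a correction from -2.6 kcal/mol to -1.0 kcal/mol, median -1.9 kcal/mol; here it lies inside that range. Taking 1.9 kcal/mol off the electronic barrier of each of these reactions gave the one in free energy to within 0.9 kcal/mol in at least four cases in five: the margin to keep. What the median correction gives here, 20.0 kcal/mol, misses the computed 19.5 kcal/mol by 0.5 kcal/mol: inside the margin.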